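Question: what happens, bond by bond, along the path of `[CH:7]#[N+:4][NH-:9].C/[CH:2]=[CH:8]\C=O>>C[C@@H:2]1[NH:9][N:4]=[CH:7][C@@H:8]1C=O`, where does its transition state lie, and how high is it?

Answer. In the left-hand molecule, C7 carries one hydrogen and is drawn with a triple bond to N4, the atom with the formal positive charge. N4 is also bonded to N9, which carries one hydrogen and the formal negative charge. In the other molecule, a double bond joins C8 and C2. C2 carries a methyl group, and C8 carries the carbonyl group. Comparing the two sides of the drawing, C7 becomes bonded to C8 and N9 becomes bonded to C2, so two bonds form: C7-C8 and N9-C2. C8-C2 drops to a single bond. C7-N4 is drawn triple on the left and double on the right. The product as drawn contains a ring of five atoms, with the methyl group and the carbonyl group on neighbouring ring carbons, and both formal charges are gone from the drawing.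

The step drawn here, read from left to right, is a 1,3-dipolar cycloaddition of a nitrile imine to an alkene.

The bond orders are of Wiberg's kind, in the IAO basis. Unless the sentence names something else, read every energy as electronic energy at B3LYP-D3(BJ)/def2-SVP in the gas phase and every barrier as measured from the complex of the two partners.

The atoms to watch are C7 and C8 on one side and N9 and C2 on the other. 25% of the way along the stretch of the path in which the bonds change, the electronic energy at B3LYP-D3(BJ)/def2-SVP in the gas phase lies 9.4 kcal/mol above the complex of the two partners; C7-C8 measures 2.49 Å (bond order 0.13), N9-C2 measures 2.42 Å (0.17).

Where does the transition state lie? The transition state is reached at 36% of the stretch of the path in which the bonds change. The climb to it comes out in the calculation as a barrier of 10.3 kcal/mol above the complex of the two partners, in electronic energy at B3LYP-D3(BJ)/def2-SVP in the gas phase. Right beside it stands a barrier of 10.8 kcal/mol above the complex of the two partners, in electronic energy at ωB97M-V/def2-TZVP//B3LYP-D3(BJ)/def2-SVP in the gas phase.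

Is this transition state early or late? Early or late is judged here by the bond orders: on average the two forming bonds have come 25% of their way at the transition state (early under 40%, late over 60%), which makes it early; the place on the way, in per cent of the stretch, is a second measure.

Do C7-C8 and N9-C2 change together or one after the other? Along the path N9-C2 and C7-C8 change together. The path runs in one stage.

At what point of the stretch is each of the two new bonds half changed? C7-C8 is half changed at 56% of the stretch of the path in which the bonds change, and N9-C2 is half changed at 54% of that stretch.

The next place to look at C7-C8 and N9-C2 lies close to the end of the stretch. 98% of the way along the stretch of the path in which the bonds change, the electronic energy at B3LYP-D3(BJ)/def2-SVP in the gas phase lies 42.0 kcal/mol below the complex of the two partners; C7-C8 measures 1.61 Å (bond order 0.92), N9-C2 measures 1.62 Å (0.90).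

From the point at 98% of that stretch the energy has 7.9 kcal/mol yet to fall to the minimum at the product end of the path. The calculation gives a -49.9 kcal/mol reaction energy between the minima at the two ends of the path, in electronic energy at B3LYP-D3(BJ)/def2-SVP in the gas phase.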